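`CCCC[S:5]C.N#C[CH2:8][Br:3]`

S5-C8 is the bond that forms in `CCCC[S:5]C.N#C[CH2:8][Br:3]>>CCCC[S@@+:5](C)[CH2:8]C#N.[Br-:3]`. C8-Br3 is the bond that breaks. The step drawn here, read from left to right, is a bimolecular alkylation of a sulfide by an alkyl halide to a sulfonium salt. On the left, S5 carries a butyl chain and a methyl group and bears no formal charge, while C8 carries the cyano group, two hydrogens and the bromine Br3. On the right, S5 carries three carbon groups and a formal positive charge, and Br3 stands alone as bromide with a formal negative charge. Two neutral molecules thus end as a pair of ions. The drawing names the atoms involved and leaves every energy open. How high is the barrier of this step? From which point on the path is that height counted? And how does the number behave when the same geometries are taken to other levels?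

For the energies of this discussion, the level is ωB97M-V/def2-TZVP//B3LYP-D3(BJ)/ma-def2-SVP (with p functions on hydrogen) in a conductor-like polarizable continuum model of acetonitrile and the energies are given in electronic energy, unless something else is named; a barrier is counted from the separated molecules; the geometries were optimised in that medium too. The calculation places the saddle point at a barrier of 17.8 kcal/mol in electronic energy above the separated molecules at ωB97M-V/def2-TZVP//B3LYP-D3(BJ)/ma-def2-SVP (with p functions on hydrogen) in a conductor-like polarizable continuum model of acetonitrile.

That is one starting point of two. The partners also form a complex, and this minimum at the reactant end of the path offers a zero of its own. Measured from it, the same saddle point has a barrier of 20.7 kcal/mol in electronic energy above the complex of the two partners at ωB97M-V/def2-TZVP//B3LYP-D3(BJ)/ma-def2-SVP (with p functions on hydrogen) in a conductor-like polarizable continuum model of acetonitrile.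

The distance between the two zeros can also be stated on the level used for the geometries. Counted from the complex of the two partners the barrier in electronic energy at B3LYP-D3(BJ)/ma-def2-SVP (with p functions on hydrogen) in a conductor-like polarizable continuum model of acetonitrile is 3.9 kcal/mol higher than counted from the separated molecules. One caution: in a basis of this size each partner borrows the other's basis functions once the two are close, which lowers the complex and the transition state by a few kcal/mol against the separated molecules (basis-set superposition).

The next question concerns the level alone, with the structures held as they were optimised. Five levels can be set side by side for this one saddle point. On the geometries optimised at B3LYP-D3(BJ)/ma-def2-SVP (with p functions on hydrogen), the saddle point's and those of the minima on both sides, the barrier in electronic energy above the separated molecules in a conductor-like polarizable continuum model of acetonitrile comes to 8.6 kcal/mol at B3LYP-D3(BJ)/ma-def2-SVP (with p functions on hydrogen), 8.5 kcal/mol at B3LYP-D3(BJ)/def2-TZVP, 11.6 kcal/mol at PBE0-D3(BJ)/def2-TZVP, 18.1 kcal/mol at ωB97X-D/def2-TZVP and 17.8 kcal/mol at ωB97M-V/def2-TZVP.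

What remains is where the step leads, from the complex of the partners to the minimum at the product end. The path ends with a -10.0 kcal/mol reaction energy in electronic energy between the minima at the two ends of the path at B3LYP-D3(BJ)/ma-def2-SVP (with p functions on hydrogen) in a conductor-like polarizable continuum model of acetonitrile. The step has a -9.7 kcal/mol reaction energy in electronic energy between the minima at the two ends of the path at ωB97M-V/def2-TZVP//B3LYP-D3(BJ)/ma-def2-SVP (with p functions on hydrogen) in a conductor-like polarizable continuum model of acetonitrile.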